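Which bonds have to be made and broken in `C=C[CH2:7][CH2:5][S@:9](C)=[O:4]>>C=C[CH:7]=[CH2:5].C[S:9][OH:4]`, and how high is the barrier of that step?

Start with the bonds and take them one label at a time. H7-O4 forms. H7-C7 breaks. C5-S9 breaks. C7-C5 rises to a double bond. S9-O4 drops to a single bond. So one bond forms and two bonds break, and a fourth bond, already present as a single bond, becomes a double bond, while the sulfur-oxygen double bond becomes a single bond.

Let us see where those atoms stand in the reactant. It holds a chain of four carbons with a vinyl group at one end. C7 carries that vinyl group and two hydrogens, and H7 is the one of the pair that moves. C5 carries two hydrogens and is tied to C7 and to S9. S9 carries a methyl group and O4, and the drawing marks it as a stereocentre.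

Now walk along the bonds from O4: to S9, from S9 to C5, from C5 to C7, and from C7 to H7. The oxygen that receives H7 and the carbon that gives it up therefore belong to one molecule, linked through S9 and C5.

Next, read the right-hand side. C7 has lost H7 and C5 has lost S9, so each of these carbons has a valence free, and the two are joined by the new double bond. With the vinyl group still on C7, the four carbons make up the diene `C=C[CH:7]=[CH2:5]`, whose two double bonds stand next to each other. The sulfur fragment is `C[S:9][OH:4]`: S9 keeps its methyl group and O4, and O4 now carries the former H7. On this side S9 has two substituents, and the drawing marks no stereocentre there. One molecule has become two, and neither side of the drawing bears a formal charge.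

Each number in a solvent rests on single points at the gas-phase geometries, in electronic energy at B3LYP-D3(BJ)/def2-SVP, and is set against the gas phase; the barrier is counted from the minimum at the reactant end of the path; up to 0.5 kcal/mol counts as about the same.

For this step the calculation finds a barrier of 20.7 kcal/mol in the gas phase.

In acetonitrile the conductor-like model raises the barrier by 2.0 kcal/mol and SMD raises it by 1.2 kcal/mol.

In toluene the conductor-like model raises the barrier by 1.0 kcal/mol and SMD raises it by 0.4 kcal/mol: the second counts as about the same as in the gas phase.

Acetonitrile leaves the barrier 1.0 kcal/mol above where toluene leaves it, both in the conductor-like model.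

The charges are IAO charges.

The named atoms are H7, O4, S9, C5 and C7 as drawn, and at them H7-O4 forms, H7-C7 breaks, C5-S9 breaks, C7-C5 rises to a double bond and S9-O4 drops to a single bond.

The named atoms bear 0.49 e less charge, whatever its sign, at the transition state than at the reactant end of the path.

Of every 100 steps computed alike whose named atoms bear over 0.10 e less charge, signs aside, at the transition state, acetonitrile in the conductor-like model lowers the barrier in 31, leaves it about the same in 36 and raises it in 33: this step is one of the 33 with the higher barrier; in SMD acetonitrile raises this step's barrier. This step's gas-phase barrier is better taken from ωB97M-V/def2-TZVP, which on the same geometries gives 32.3 kcal/mol.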